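Begin with the drawings, before any number is allowed in. In `[CH2:7]=[CH:2][C@H:3]([O:1][C:4](=[CH2:5])C)c1ccco1` and in `[CH2:7]=[CH:2][C@@H:3](CCC)[O:1][C:4](=[CH2:5])C` the oxygen O1 joins C3 to C4. C4 carries a methyl group and the methylene end C5, and C3 carries the vinyl unit C2 and C7. One thing differs: the group on C3 is 2-furyl in one member and propyl in the other.

What happens to these atoms? The 2-furyl member is drawn as `C[C:4]([O:1][C@H:3](c1ccco1)[CH:2]=[CH2:7])=[CH2:5]>>C[C:4](=[O:1])[CH2:5][CH2:7]/[CH:2]=[CH:3]/c1ccco1`, and the propyl member changes the same bonds. C5-C7 forms and O1-C3 breaks. C4-O1 rises to a double bond, as does C3-C2, while C5-C4 and C2-C7 drop to single bonds. The reacting atoms make a ring of six atoms, and in each member the transition state is a chair. The varied group therefore stands directly on an atom that loses a bond.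

That leaves several things to be established. What does a change on this atom do to the barrier? Does the breaking bond respond, or the forming bond across the ring? Does the charge on C3 differ? Where does each step end?

Any energy needs its terms defined, and here barriers are counted from the reactant at its lowest located minimum; unless something else is named they are given in electronic energy, in the gas phase, at ωB97M-V/def2-TZVP//B3LYP-D3(BJ)/def2-SVP. On those terms, from the 2-furyl member to the propyl member the barrier in electronic energy above the reactant at its lowest located minimum at ωB97M-V/def2-TZVP//B3LYP-D3(BJ)/def2-SVP in the gas phase goes up by 1.8 kcal/mol, from 28.6 kcal/mol to 30.4 kcal/mol.

An energy alone leaves the structures untold, and the transition states have to be inspected one by one. For that, charges are IAO charges and bond orders are Wiberg bond orders in the IAO basis, at B3LYP-D3(BJ)/def2-SVP.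

The group stands on C3. The bond to ask about is O1-C3, set against C5-C7 at the other end of the ring. Which of the two has come further in each member? At the transition state of the 2-furyl member, C5-C7 is less advanced than O1-C3, and at the transition state of the propyl member, C5-C7 is less advanced than O1-C3.

How evenly do the bonds change in each case? The synchronicity at the transition state of the propyl member, 0.72, is larger than that at the transition state of the 2-furyl member, 0.56.

And the atom that bears the group? The charge on C3 at the transition state of the propyl member, 0.04 e, is more positive than that at the transition state of the 2-furyl member, 0.00 e.

What about the overall progress and the remaining reacting atoms? The two members are about the same in the mean share of their change in bond order that the two forming and breaking bonds have made, the charge on C5, the charge on O1 and the charge on C7, all at the transition state.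

Now the end of the step. Both products carry a ketone at C4 and a double bond between C2 and C3, with the varied group still on C3. How do the two steps compare in energy from start to finish? The reaction energy in electronic energy between the separate, relaxed molecules of the two sides at ωB97M-V/def2-TZVP//B3LYP-D3(BJ)/def2-SVP in the gas phase for the propyl member, -19.3 kcal/mol, is higher than that for the 2-furyl member, -25.0 kcal/mol.

One check remains for a sceptic: what do the barriers look like with the method used for the geometries? The barrier in electronic energy above the reactant at its lowest located minimum at B3LYP-D3(BJ)/def2-SVP in the gas phase for the propyl member, 24.9 kcal/mol, is higher than that for the 2-furyl member, 21.2 kcal/mol.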